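`[N-:2]=[N+:1]=[O:9].COC(OC)[CH:5]=[CH2:7]`

Let us start with the five reacting atoms that form a ring at the saddle point, O9, N1, N2, C7 and C5, and write the step out in full: `[N-:2]=[N+:1]=[O:9].COC(OC)[CH:5]=[CH2:7]>>COC(OC)[C@H:5]1[O:9][N:1]=[N:2][CH2:7]1`.

The step drawn here, read from left to right, is a 1,3-dipolar cycloaddition of nitrous oxide to an alkene.

Look at the left side. N2, N1 and O9 make a chain of three atoms with N1 in the middle; N2 carries the formal negative charge and N1 the formal positive charge. In the other molecule, C5 is the alkene carbon that bears the carbon with two methoxy groups, and C7 is the methylene end. Two bonds form, O9-C5 and N2-C7. As drawn, O9-N1 drops to a single bond, and C5-C7 drops to a single bond.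

We optimise the saddle point and the minima on both sides at B3LYP-D3(BJ)/def2-SVP, and every other level on our board is a single point on those geometries. So we have three questions. How high does the saddle point stand above the separated molecules? What does each of the other levels say to that? And what does the reaction energy come to at each of them?

One convention for the whole board: unless the sentence names something else, read every energy as electronic energy at B3LYP-D3(BJ)/def2-SVP in the gas phase and every barrier as measured from the separated molecules.

We begin at the level of the geometry itself, where the calculation has a barrier that comes to 22.5 kcal/mol above the separated molecules, in electronic energy at B3LYP-D3(BJ)/def2-SVP in the gas phase. Now we take one basis set after another, and the first single point brings a barrier that comes to 20.0 kcal/mol above the separated molecules, in electronic energy at B3LYP-D3(BJ)/6-31G(d)//B3LYP-D3(BJ)/def2-SVP in the gas phase. The next basis set brings a barrier that comes to 25.5 kcal/mol above the separated molecules, in electronic energy at B3LYP-D3(BJ)/def2-TZVP//B3LYP-D3(BJ)/def2-SVP in the gas phase. We then change the functional and write down a barrier that comes to 24.9 kcal/mol above the separated molecules, in electronic energy at PBE0-D3(BJ)/def2-TZVP//B3LYP-D3(BJ)/def2-SVP in the gas phase. The last level on the board has a barrier that comes to 27.8 kcal/mol above the separated molecules, in electronic energy at ωB97M-V/def2-TZVP//B3LYP-D3(BJ)/def2-SVP in the gas phase.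

Now the far end of the path, the product against the two starting molecules. At the level of the geometry we write down a reaction energy that comes to -12.0 kcal/mol between the separate, relaxed molecules of the two sides, in electronic energy at B3LYP-D3(BJ)/def2-SVP in the gas phase. In the same order as before, the first single point has a reaction energy that comes to -16.2 kcal/mol between the separate, relaxed molecules of the two sides, in electronic energy at B3LYP-D3(BJ)/6-31G(d)//B3LYP-D3(BJ)/def2-SVP in the gas phase. The next entry is a reaction energy that comes to -7.5 kcal/mol between the separate, relaxed molecules of the two sides, in electronic energy at B3LYP-D3(BJ)/def2-TZVP//B3LYP-D3(BJ)/def2-SVP in the gas phase. Beside it we put a reaction energy that comes to -14.2 kcal/mol between the separate, relaxed molecules of the two sides, in electronic energy at PBE0-D3(BJ)/def2-TZVP//B3LYP-D3(BJ)/def2-SVP in the gas phase. The final entry in this column is a reaction energy that comes to -15.5 kcal/mol between the separate, relaxed molecules of the two sides, in electronic energy at ωB97M-V/def2-TZVP//B3LYP-D3(BJ)/def2-SVP in the gas phase.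

Let us go back to the barriers and set each one against the level of the geometry. Starting again from the top of the board, with B3LYP-D3(BJ)/def2-SVP as the reference, B3LYP-D3(BJ)/6-31G(d)//B3LYP-D3(BJ)/def2-SVP gives a barrier, counted from the separated molecules, that is 2.5 kcal/mol lower, in electronic energy in the gas phase. For the next line, with B3LYP-D3(BJ)/def2-SVP as the reference, B3LYP-D3(BJ)/def2-TZVP//B3LYP-D3(BJ)/def2-SVP gives a barrier, counted from the separated molecules, that is 3.0 kcal/mol higher, in electronic energy in the gas phase. On to the second functional: with B3LYP-D3(BJ)/def2-SVP as the reference, PBE0-D3(BJ)/def2-TZVP//B3LYP-D3(BJ)/def2-SVP gives a barrier, counted from the separated molecules, that is 2.4 kcal/mol higher, in electronic energy in the gas phase. And for the last line on the board, with B3LYP-D3(BJ)/def2-SVP as the reference, ωB97M-V/def2-TZVP//B3LYP-D3(BJ)/def2-SVP gives a barrier, counted from the separated molecules, that is 5.3 kcal/mol higher, in electronic energy in the gas phase.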